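Look at `CN(C)C(=O)[C@H]1C[C@H:6]2[CH:7]=[N:3][C@@H:4]1[N:8]=[N:1]2` as drawn. C4 carries N3 and N8, and its third ring neighbour is the carbon that bears the dimethylamide group. C6 carries C7 and N1, and its third ring neighbour is a methylene carbon. What has to happen? C6-N1 and N8-C4 break, and N1 and N8 leave as dinitrogen. C6-C7 rises to a double bond, C4-N3 rises to a double bond, and N3-C7 drops to a single bond. What remains is the six-membered ring of `CN(C)C(=O)[C@@H]1C=NC=CC1`.

What would you forecast from these structures alone? The forecaster pictured a retro-cycloaddition in which both carbon-nitrogen bonds would break in concert. The forecaster reasoned that pi-bond formation would pay for the bond breaking throughout, so the barrier should be easy to cross. The forecaster expected a strongly downhill step because two carbon-nitrogen single bonds would be traded for a nitrogen-nitrogen triple bond and two new double bonds.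

Now for the numbers, and a word on how to read them: unless something else is named, an energy here is an electronic energy at ωB97M-V/def2-TZVP on geometries from B3LYP-D3(BJ)/def2-SVP in the gas phase, and a barrier is counted from the reactant at its lowest located minimum. How high is the climb? The calculation finds a barrier of 11.7 kcal/mol in electronic energy above the reactant at its lowest located minimum at ωB97M-V/def2-TZVP//B3LYP-D3(BJ)/def2-SVP in the gas phase. On the height of the climb, the blind forecast of 20.0 kcal/mol for the barrier in electronic energy above the reactant at its lowest located minimum at ωB97M-V/def2-TZVP//B3LYP-D3(BJ)/def2-SVP in the gas phase came out 8.3 kcal/mol too high.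

Is that the only number you can quote for this saddle point? Zero-point energy is the vibrational energy that a molecule keeps even at absolute zero. With that term included you arrive at a barrier of 9.7 kcal/mol in electronic energy with zero-point energy above the reactant at its lowest located minimum at ωB97M-V/def2-TZVP//B3LYP-D3(BJ)/def2-SVP in the gas phase. Enthalpy gives a barrier of 10.0 kcal/mol in enthalpy above the reactant at its lowest located minimum at ωB97M-V/def2-TZVP//B3LYP-D3(BJ)/def2-SVP in the gas phase. For free energy the calculation has a barrier of 9.4 kcal/mol in free energy (harmonic, 1 atm) above the reactant at its lowest located minimum at ωB97M-V/def2-TZVP//B3LYP-D3(BJ)/def2-SVP in the gas phase. Switch the treatment of the low modes and you read a barrier of 9.4 kcal/mol in free energy (low modes after Grimme, 1 atm) above the reactant at its lowest located minimum at ωB97M-V/def2-TZVP//B3LYP-D3(BJ)/def2-SVP in the gas phase. Return to the harmonic modes and change the standard state, and you have a barrier of 9.4 kcal/mol in free energy (harmonic, 1 M) above the reactant at its lowest located minimum at ωB97M-V/def2-TZVP//B3LYP-D3(BJ)/def2-SVP in the gas phase. With both changes in place you reach a barrier of 9.4 kcal/mol in free energy (low modes after Grimme, 1 M) above the reactant at its lowest located minimum at ωB97M-V/def2-TZVP//B3LYP-D3(BJ)/def2-SVP in the gas phase.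

Where does the count begin? One molecule goes in, so there are no partners to separate. The path does start from a minimum at its reactant end, and you can count from that point too. From there you get a barrier of 11.7 kcal/mol in electronic energy above the minimum at the reactant end of the path at ωB97M-V/def2-TZVP//B3LYP-D3(BJ)/def2-SVP in the gas phase.

And the step as a whole? The calculation arrives at a -32.9 kcal/mol reaction energy in electronic energy between the separate, relaxed molecules of the two sides at ωB97M-V/def2-TZVP//B3LYP-D3(BJ)/def2-SVP in the gas phase. The blind forecast of -42.0 kcal/mol for the reaction energy in electronic energy between the separate, relaxed molecules of the two sides at ωB97M-V/def2-TZVP//B3LYP-D3(BJ)/def2-SVP in the gas phase came out 9.1 kcal/mol too low.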